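Look at the two molecules as drawn. `C[N:6]=[N+:7]=[N-:2]` is methyl azide: a chain of three nitrogens, N6, N7 and N2, with the methyl group on N6 and nothing on N2. `[CH:5]#[C:4]c1cccc(F)c1` is an aryl acetylene: C4 of the triple bond carries the fluorophenyl ring, and C5 carries only a hydrogen. So each molecule has one reacting end with a group on it and one end without. The two ends of the azide have to bond to the two ends of the alkyne, and that can happen in two ways.

On the substituted carbon at substituted nitrogen path, drawn as `C[N:6]=[N+:7]=[N-:2].Fc1cccc([C:4]#[CH:5])c1>>C[n:6]1[n:7][n:2][cH:5][c:4]1-c1cccc(F)c1`, N6-C4 and N2-C5 form. That closes a ring of five atoms, `Cn1nncc1-c1cccc(F)c1`, with the methyl group and the aryl ring on neighbouring ring atoms. On the substituted carbon at terminal nitrogen path, drawn as `C[N:6]=[N+:7]=[N-:2].Fc1cccc([C:4]#[CH:5])c1>>C[n:6]1[n:7][n:2][c:4](-c2cccc(F)c2)[cH:5]1`, N6-C5 and N2-C4 form. That ring, `C[n:6]1[cH:5][c:4](-c2cccc(F)c2)[n:2][n:7]1`, also has five atoms, and the hydrogen-bearing C5 stands between the methyl-bearing N6 and the aryl-bearing C4.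

The forecaster reasoned that N6 meeting C4 would put the methyl group and the aryl ring side by side in the forming ring, and that this would cost some energy at the transition state. The forecaster mistook N2 for the nucleophilic end of the azide and N6 for the electrophilic end, when in an azide the substituted nitrogen is the nucleophilic end and the terminal nitrogen the electrophilic one. The forecaster argued that the aryl ring would polarise the alkyne and make C4 the better acceptor site, which is probably mistaken, as an aryl acetylene usually accepts a nucleophile at its terminal carbon, here C5. On the forecaster's premises, N2 should pair with C4 and N6 with C5. Both effects were expected to point the same way. The forecaster expected that the substituted carbon at terminal nitrogen path would have the lower barrier, and it judged that the two paths would be distinguishable.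

Unless something else is named, barriers are counted from the separated molecules and given in electronic energy, in the gas phase, at ωB97M-V/def2-TZVP//B3LYP-D3(BJ)/def2-SVP. On the order of the two barriers, the blind forecast that the substituted carbon at terminal nitrogen path would have the lower barrier does not hold: the barrier in electronic energy above the separated molecules at ωB97M-V/def2-TZVP//B3LYP-D3(BJ)/def2-SVP in the gas phase on the substituted carbon at terminal nitrogen path, 20.2 kcal/mol, is higher than that on the substituted carbon at substituted nitrogen path, 18.8 kcal/mol. The blind forecast of 1.5 kcal/mol for the gap by which the substituted carbon at terminal nitrogen path would lie below the other, both barriers taken in electronic energy above the separated molecules at ωB97M-V/def2-TZVP//B3LYP-D3(BJ)/def2-SVP in the gas phase, came out 2.9 kcal/mol too large.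

Now the transition states. At both of them the reacting atoms form a ring of five atoms. Bond orders are Wiberg bond orders in the IAO basis and charges are IAO charges, at B3LYP-D3(BJ)/def2-SVP. The transition state is early in both paths.

Start with the substituted carbon at substituted nitrogen path, where N6 reaches for C4 and N2 reaches for C5. N2-C5 at the transition state of the substituted carbon at substituted nitrogen path, 2.13 Å, is shorter than N6-C4, 2.24 Å. N2-C5 and N6-C4 are about equally far along at the transition state of the substituted carbon at substituted nitrogen path. The alkyne carbons there carry a charge of -0.02 e on C4 at the transition state of the substituted carbon at substituted nitrogen path and a charge of -0.21 e on C5.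

The other path pairs the atoms the opposite way round, N6 with C5 and N2 with C4. N2-C4 at the transition state of the substituted carbon at terminal nitrogen path, 2.28 Å, is longer than N6-C5, 2.13 Å. At the transition state of the substituted carbon at terminal nitrogen path, N6-C5 and N2-C4 are about equally far along. Here the alkyne carbons carry a charge of -0.19 e on C5 at the transition state of the substituted carbon at terminal nitrogen path and a charge of -0.06 e on C4. For the two azide ends, the two paths are about the same in the charge on N6 and the charge on N2, all at the transition state.

With both saddle points in view, the barriers can be set against each other. The substituted carbon at substituted nitrogen path is favoured over the substituted carbon at terminal nitrogen path, of the paths computed. In numbers, the barrier in electronic energy above the separated molecules at ωB97M-V/def2-TZVP//B3LYP-D3(BJ)/def2-SVP in the gas phase of the substituted carbon at terminal nitrogen path lies 1.4 kcal/mol above that of the substituted carbon at substituted nitrogen path.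

Turning to the whole reaction from start to finish, the reaction energy in electronic energy between the separate, relaxed molecules of the two sides at ωB97M-V/def2-TZVP//B3LYP-D3(BJ)/def2-SVP in the gas phase on the substituted carbon at terminal nitrogen path, -76.4 kcal/mol, is lower than that on the substituted carbon at substituted nitrogen path, -74.5 kcal/mol. One closing comparison puts the two barriers side by side again: the barrier in electronic energy above the separated molecules at B3LYP-D3(BJ)/def2-SVP in the gas phase on the substituted carbon at substituted nitrogen path, 13.3 kcal/mol, is lower than that on the substituted carbon at terminal nitrogen path, 14.8 kcal/mol.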